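`C[N-:7][N+:4]#[C:9]c1ccccc1F.N#CC[N:3]=[CH2:8]`

The bonds to make are C9-N3 and N7-C8, in the cyanomethyl member `C[N-:7][N+:4]#[C:9]c1ccccc1F.N#CC[N:3]=[CH2:8]>>C[N:7]1[N:4]=[C:9](c2ccccc2F)[N:3](CC#N)[CH2:8]1`. Nothing is broken outright as drawn: N3-C8 drops to a single bond, C9-N4 goes from a triple to a double bond, and a ring of five atoms closes. In the starting dipole `C[N-:7][N+:4]#[C:9]c1ccccc1F`, N7 carries a methyl group and C9 carries the fluorophenyl ring. C8 is a bare methylene end.

The trifluoromethyl member starts from the same dipole and swaps the partner for `[CH2:8]=[N:3]C(F)(F)F`. That is the one change I have to think about: the group on N3, cyanomethyl in one member and trifluoromethyl in the other. It stands directly on an atom that gains a bond, one bond away from the reacting centre. As a bench chemist I have three questions. How high is the barrier with each group? Does the group change how the two new bonds share the work? Where does each reaction end up?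

Energies are given in electronic energy at ωB97M-V/def2-TZVP//B3LYP-D3(BJ)/def2-SVP in the gas phase and a barrier is counted from the separated molecules, unless something else is named. On swapping the group, from the trifluoromethyl member to the cyanomethyl member the barrier in electronic energy above the separated molecules at ωB97M-V/def2-TZVP//B3LYP-D3(BJ)/def2-SVP in the gas phase goes up by 1.5 kcal/mol, from -2.6 kcal/mol to -1.1 kcal/mol.

Now for the two transition states. The bond orders are of Wiberg's kind, in the IAO basis and the charges are IAO charges, at B3LYP-D3(BJ)/def2-SVP. The transition state is early in both members, and the two members are about the same in the mean share of their change in bond order that the two forming bonds have made and the charge on N7, all at the transition state.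

The group was changed at N3, and the bond to look at next is C9-N3. At one end of it, the charge on N3 at the transition state of the trifluoromethyl member, -0.38 e, is more negative than that at the transition state of the cyanomethyl member, -0.30 e. At the other end, the charge on C9 at the transition state of the trifluoromethyl member, 0.11 e, is more positive than that at the transition state of the cyanomethyl member, 0.08 e.

The second new bond is N7-C8, and its carbon end is the methylene of the partner. For that atom, the charge on C8 at the transition state of the cyanomethyl member, -0.11 e, is more negative than that at the transition state of the trifluoromethyl member, -0.08 e.

How evenly do the two new bonds come in? In the cyanomethyl case, N7-C8 and C9-N3 are about equally far along at the transition state of the cyanomethyl member. Setting the two cases side by side, the synchronicity at the transition state of the trifluoromethyl member, 0.72, is smaller than that at the transition state of the cyanomethyl member, 0.98.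

Where does the step end, once the ring is closed? For the finished rings, the reaction energy in electronic energy between the separate, relaxed molecules of the two sides at ωB97M-V/def2-TZVP//B3LYP-D3(BJ)/def2-SVP in the gas phase for the trifluoromethyl member, -64.3 kcal/mol, is higher than that for the cyanomethyl member, -68.0 kcal/mol.

Back at the barriers, the barrier in electronic energy above the separated molecules at B3LYP-D3(BJ)/def2-SVP in the gas phase for the cyanomethyl member, -5.3 kcal/mol, is higher than that for the trifluoromethyl member, -6.7 kcal/mol.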